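Let us read this case straight off the drawings. You have two molecules: `C[N:6]=[CH2:2]` and `C[CH:9]([OH:7])[NH2:8]`. In the first, N6 carries a methyl group and is doubly bonded to the methylene carbon C2. In the second, C9 is the busy atom: it bears a methyl group, the hydrogen H9, the hydroxyl oxygen O7 and the amino nitrogen N8. The products are `C[C-:9]=[NH2+:8]` and `C[NH:6][CH2:2][OH:7]`.

Which bonds must change? C9-O7 breaks and O7-C2 forms, so the hydroxyl group moves from one carbon to the other. C9-H9 breaks and H9-N6 forms, so the hydrogen moves to the nitrogen. C2-N6 drops to a single bond. C9-N8 rises to a double bond. The reacting atoms C9, O7, C2, N6 and H9 close a ring of five at the transition state. The fragment left over is drawn with a negative charge on C9 and a positive charge on N8.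

What would you expect from the structures alone? The forecaster reasoned that a product with separated charges should be costly in the gas phase, so that the transition state should be late. The forecaster argued that the lone pair of N8 would help O7 to leave C9 while O7 attacks C2. It reasoned that electron density would then collect on N6, and that only then would H9 have cause to move as a proton. So the forecaster pictured the oxygen transfer coming first and the hydrogen transfer trailing, and expected a path in two stages. The forecaster thought that the cramped ring, the charge separation and the loss of two bonds at C9 should make the barrier high.

Now follow the path. Two conventions before any value: the bond orders are of Wiberg's kind, in the IAO basis, and energies are given in electronic energy at B3LYP-D3(BJ)/def2-SVP in the gas phase, unless something else is named, and a barrier is counted from the complex of the two partners.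

Look at the oxygen between its two carbons, and then at H9. The calculation gives a point in the middle of the stretch: 49% into the stretch of the path in which the bonds change, the electronic energy at B3LYP-D3(BJ)/def2-SVP in the gas phase stands at 51.5 kcal/mol above the complex of the two partners; H9-N6 is 1.83 Å long (bond order 0.10), O7-C2 is 1.74 Å long (0.50), C9-H9 is 1.12 Å long (0.81), C9-O7 is 2.08 Å long (0.36).

Where does the top come? In the calculation, the transition state comes at 66% of the stretch of the path in which the bonds change. How do the two transfers stand there? C9-O7 is further along than H9-N6 at the transition state, and at the transition state, O7-C2 is further along than C9-H9.

Next, keep your eye on H9 between C9 and N6 at the product end of the stretch. There the calculation gives this state of the molecule: 99% into the stretch of the path in which the bonds change, the electronic energy at B3LYP-D3(BJ)/def2-SVP in the gas phase stands at 38.5 kcal/mol above the complex of the two partners; H9-N6 is 1.06 Å long (bond order 0.75), O7-C2 is 1.45 Å long (0.90), C9-H9 is 1.79 Å long (0.16), C9-O7 is 2.56 Å long (0.04).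

And the two bonds to H9? By the calculation, along the path C9-H9 and H9-N6 change together.

On the sequence: the blind forecast that C9-O7 would change before H9-N6 along the path holds: along the path H9-N6 lags behind C9-O7. On the number of stages: the forecast that the path would run in two stages does not hold: along the path the bonds change in one stage. On the position of the saddle point: the forecast that the transition state would be late does not hold: judged by how far the bond changes have come, the transition state is central.

How high is the climb? The calculation gives a 54.8 kcal/mol barrier in electronic energy above the complex of the two partners at B3LYP-D3(BJ)/def2-SVP in the gas phase. On the same geometries the calculation also gives a 59.9 kcal/mol barrier in electronic energy above the complex of the two partners at ωB97M-V/def2-TZVP//B3LYP-D3(BJ)/def2-SVP in the gas phase. On the height: the blind forecast of 58.0 kcal/mol for the barrier in electronic energy above the complex of the two partners at B3LYP-D3(BJ)/def2-SVP in the gas phase came out 3.2 kcal/mol too high.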